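`C1CC[CH2:8][C@@:2](C2OCCO2)([N+:3](=[O:7])[O-:6])C1`

C2 carries the nitro group through N3 and the dioxolane ring through the carbon between its two oxygens, and next to it in the ring stands C8, a methylene carbon bearing H8: `C1CC[CH2:8][C@@:2](C2OCCO2)([N+:3](=[O:7])[O-:6])C1>>[O:7]=[N:3][OH:6].C1CC[CH:8]=[C:2](C2OCCO2)C1`. As drawn, from left to right, this step is a five-centre loss of nitrous acid from a nitroalkane.

The starting material, `[O:7]=[N+:3]([O-:6])[C:2]1(C2OCCO2)CCCC[CH2:8]1`, is a cyclohexane with both of these substituents on the one ring carbon. The dioxolane is a five-membered ring of three carbons and two oxygens. The four neighbours of C2 are N3, C8, the other ring carbon next to it and the dioxolane carbon. In the nitro group, N3 has the formal plus charge, O6 has the formal minus charge, and O7 is drawn double to N3.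

Two neutral molecules stand on the product side. One is nitrous acid, `[O:7]=[N:3][OH:6]`, with O7 double to N3, N3 single to O6 and the former H8 on O6. The other is the cyclohexene `[CH:8]1=[C:2](C2OCCO2)CCCC1`, with the dioxolane ring on the alkene carbon C2 and one hydrogen on the alkene carbon C8.

H8 passes from C8 to O6: H8-C8 breaks and H8-O6 forms. C2-N3 breaks, and the nitrogen leaves with both its oxygens. C8-C2 rises to a double bond.

The geometries come from B3LYP-D3(BJ)/def2-SVP and stay the same at both levels; a reaction energy is the difference between the separate, relaxed molecules of the two sides; the energies are electronic, in the gas phase. From B3LYP-D3(BJ)/def2-SVP to ωB97M-V/def2-TZVP this step's reaction energy goes from 27.0 kcal/mol to 20.9 kcal/mol; that is a shift of -6.1 kcal/mol. Within the class, over 66 counted steps, the median shift is -5.2 kcal/mol, with eight of ten between -6.1 kcal/mol and -4.2 kcal/mol; this step is among those counted and lies at the lower end of that span. As to a further step of the class, take 5.2 kcal/mol off its reaction energy at B3LYP-D3(BJ)/def2-SVP to estimate the one at ωB97M-V/def2-TZVP; the margin is 1.0 kcal/mol, as far as that span reaches from the median; such a margin covers the move from one level to the other and says nothing of the error left at the second. Applied to this step, the rule turns 27.0 kcal/mol into 21.8 kcal/mol (less 5.2 kcal/mol), where ωB97M-V/def2-TZVP gives 20.9 kcal/mol; the difference, 0.9 kcal/mol, is inside the margin.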